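`C/[N+:6]([O-:3])=[CH:9]/c1cccs1.NC(=O)[CH:2]=[CH2:1]`

Five reacting atoms, O3, N6, C9, C2 and C1, make up the ring in which the bonds change in `C/[N+:6]([O-:3])=[CH:9]/c1cccs1.NC(=O)[CH:2]=[CH2:1]>>C[N:6]1[O:3][CH2:1][C@H:2](C(N)=O)[C@@H:9]1c1cccs1`. As drawn, from left to right, this step is a 1,3-dipolar cycloaddition of a nitrone to an alkene. The left-hand structure carries a formal positive charge on N6 and a formal negative charge on O3; N6 also bears a methyl group, and C9, double-bonded to N6, bears a thiophene ring. The other partner has its carbamoyl group on C2, and C1 is its methylene end. Two bonds form, C9-C2 and O3-C1. C9-N6 drops to a single bond, and C2-C1 drops to a single bond as well. The drawn product holds N6, O3, C1, C2 and C9 in a ring, with the methyl group, the carbamoyl group and the thiophene ring as its substituents. The transition state is exo, with the carbamoyl group as the reference group, and s-trans at the carbonyl group on C2.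

How high does this saddle point stand? Is that height a single number once the level of theory is exchanged, and how far does it move against the level of the geometries? Where does the path end?

What follows is electronic energy at ωB97M-V/def2-TZVP on geometries from B3LYP-D3(BJ)/def2-SVP in the gas phase, with each barrier counted from the complex of the two partners, wherever nothing else is named. For this saddle point the calculation arrives at a barrier that comes to 20.3 kcal/mol above the complex of the two partners, in electronic energy at ωB97M-V/def2-TZVP//B3LYP-D3(BJ)/def2-SVP in the gas phase.

The same saddle point receives a number from each level, and these can be set side by side: on the geometries optimised at B3LYP-D3(BJ)/def2-SVP, the saddle point's and those of the minima on both sides, the barrier in electronic energy above the complex of the two partners in the gas phase comes to 18.4 kcal/mol at B3LYP-D3(BJ)/def2-SVP, 21.9 kcal/mol at B3LYP-D3(BJ)/def2-TZVP, 17.6 kcal/mol at M06-2X/6-31G(d), 15.9 kcal/mol at PBE0-D3(BJ)/def2-SVP and 20.3 kcal/mol at ωB97M-V/def2-TZVP. Each can then be read against the level of the geometries. In one comparison, going from B3LYP-D3(BJ)/def2-SVP to B3LYP-D3(BJ)/def2-TZVP//B3LYP-D3(BJ)/def2-SVP, in electronic energy in the gas phase, raises the barrier, counted from the complex of the two partners, by 3.5 kcal/mol. In a second, going from B3LYP-D3(BJ)/def2-SVP to M06-2X/6-31G(d)//B3LYP-D3(BJ)/def2-SVP, in electronic energy in the gas phase, moves the barrier, counted from the complex of the two partners, by 0.8 kcal/mol: the two values count as about the same. In a third, going from B3LYP-D3(BJ)/def2-SVP to PBE0-D3(BJ)/def2-SVP//B3LYP-D3(BJ)/def2-SVP, in electronic energy in the gas phase, lowers the barrier, counted from the complex of the two partners, by 2.5 kcal/mol. These comparisons describe one saddle point on one set of geometries, and they pass no judgement among the levels.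

The remaining question concerns the far end of the path. The step has a -9.1 kcal/mol reaction energy between the minima at the two ends of the path, in electronic energy at B3LYP-D3(BJ)/def2-SVP in the gas phase. The step also has a -17.2 kcal/mol reaction energy between the minima at the two ends of the path, in electronic energy at ωB97M-V/def2-TZVP//B3LYP-D3(BJ)/def2-SVP in the gas phase.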